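`Clc1ccc([C:1]2=[CH:6][C@H:9]3O[C@@H:2]2[CH:5]=[CH:7]3)cc1`

Which bonds have to be made and broken among C1, C2, C5, C6, C7 and C9 in `Clc1ccc([C:1]2=[CH:6][C@H:9]3O[C@@H:2]2[CH:5]=[CH:7]3)cc1>>Clc1ccc([C:1]#[CH:6])cc1.o1[cH:9][cH:7][cH:5][cH:2]1`?

As drawn, from left to right, this step is a retro-Diels-Alder loss of an alkyne from a 7-oxanorbornadiene to a furan.

Two bonds break: C9-C6 and C2-C1. No bond forms between atoms that start apart. The four other changes are changes of order between atoms already joined.

How are these atoms joined in the reactant? A six-membered carbon ring runs through C1, C6, C9, C7, C5 and C2, and one oxygen bridges C9 and C2. That ring holds two double bonds, C1-C6 and C7-C5. The bridge divides the bicycle into two five-membered rings that share the oxygen, C9 and C2: one contains C6 and C1, the other C7 and C5.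

What sits at the reacting atoms? C1 bears a para-chlorophenyl group and no hydrogen. C6, C7 and C5 each bear one hydrogen. C9 and C2 each bear one hydrogen and the bridging oxygen. The two bonds that break therefore differ at one end: C2-C1 reaches the carbon with the aryl group, and C9-C6 reaches a carbon with a hydrogen. No bond of the benzene ring changes, and the chlorine stays on it.

What is new in the two products? C1-C6 rises to a triple bond, in a terminal alkyne with the aryl group on C1 and the hydrogen on C6. In the furan ring, C9-C7 and C5-C2 each rise to a double bond, and C7-C5 drops to a single bond.

The geometries come from B3LYP-D3(BJ)/def2-SVP; the barriers, electronic energies in the gas phase, count from the reactant at its lowest located minimum. This step's barrier reads 35.3 kcal/mol at B3LYP-D3(BJ)/def2-SVP and 41.8 kcal/mol at ωB97M-V/def2-TZVP, a move by +6.5 kcal/mol. The class's own record, 153 steps computed alike: a median move of +5.4 kcal/mol, eight of ten from +3.9 kcal/mol to +7.1 kcal/mol: this step lies inside that span. For a next step of this class computed alike: add the class's median to the barrier at B3LYP-D3(BJ)/def2-SVP and allow for 1.7 kcal/mol: so near the sum came to the barrier at ωB97M-V/def2-TZVP in eight of ten or more of these steps. For this step too the sum came within the allowance: 40.7 kcal/mol, 1.1 kcal/mol from its barrier at ωB97M-V/def2-TZVP.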